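Which bonds change in this allyl compound, in what sequence, and how high is the barrier on the way?

Let us begin with the drawing, `c1cncc(S[C:3]([O:8][CH2:4][CH:6]=[CH2:9])=[S:5])c1>>c1cncc(S[C:3](=[O:8])[S:5][CH2:9][CH:6]=[CH2:4])c1`. On the left, C3 carries three heteroatoms: a sulfur that links it to the pyridine ring, the doubly bonded S5 and the singly bonded O8. O8 in turn carries the allyl group, whose methylene carbon C4 is joined to C6, and C6 is double-bonded to the terminal carbon C9. On the right, the same three carbons sit on S5, now through C9, and C3 carries a double bond to O8. Reading the two sides against each other, S5-C9 forms and O8-C4 breaks. C3-O8 rises to a double bond, S5-C3 drops to a single bond, C4-C6 rises to a double bond and C6-C9 drops to a single bond. As drawn, from left to right, this step is a concerted [3,3] rearrangement of an O-allylic thiono compound to the S-allylic thiolo compound. At the transition state the reacting atoms form a ring of six atoms in a boat shape.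

What might one expect from these structures alone? The forecaster reasoned that the bond to oxygen would break ahead of the new bond to sulfur, because allyl cation and thiocarbonyl anion character would be well stabilized. The long, soft sulfur end should lag while the short, hard carbon-oxygen bond would already be stretched. The forecaster expected a single stage, since a dissociated ion pair would be no true minimum. The forecaster expected a central transition state from a strongly favourable reaction, in which a carbon-oxygen double bond would replace a carbon-sulfur double bond. The forecaster reasoned that a chair path should be thermally facile and that the boat should add a penalty to its barrier.

Now to the calculation. For what comes next, energies are given in electronic energy at B3LYP-D3(BJ)/def2-SVP in the gas phase, unless something else is named, and a barrier is counted from the minimum at the reactant end of the path. For the bonds, by bond order is meant the Wiberg bond order in the IAO basis.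

Where does the transition state lie? The transition state lies at 33% of the stretch of the path in which the bonds change. Concerning its character, the blind forecast that the transition state would be central holds: judged by how far the bond changes have come at the transition state, 40% on average (under 40% early, over 60% late), the transition state is central; the per cent of the stretch says where it lies on the way, which is another measure.

Do O8-C4 and S5-C9 change together, or one after the other? O8-C4 is half changed at 32% of the stretch of the path in which the bonds change, and S5-C9 is half changed at 50% of that stretch. At the transition state, S5-C9 is less advanced than O8-C4. On that sequence, the blind forecast that O8-C4 would change before S5-C9 along the path holds: along the path S5-C9 lags behind O8-C4. The forecast that the path would run in one stage holds: along the path the bonds change in one stage.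

How high is the top of the climb? The calculation gives a barrier of 28.7 kcal/mol in electronic energy above the minimum at the reactant end of the path at ωB97M-V/def2-TZVP//B3LYP-D3(BJ)/def2-SVP in the gas phase. Beside it stands a barrier of 23.5 kcal/mol in electronic energy above the minimum at the reactant end of the path at B3LYP-D3(BJ)/def2-SVP in the gas phase. The blind forecast of 31.0 kcal/mol for the barrier in electronic energy above the minimum at the reactant end of the path at B3LYP-D3(BJ)/def2-SVP in the gas phase lies 7.5 kcal/mol over the calculated value.

Look next at S5-C9 and O8-C4: 51% into the stretch of the path in which the bonds change, the electronic energy at B3LYP-D3(BJ)/def2-SVP in the gas phase stands at 20.6 kcal/mol above the minimum at the reactant end of the path; S5-C9 is 2.50 Å long (bond order 0.49), O8-C4 is 2.11 Å long (0.20). Keep your eye on S5-C9: 98% into that stretch the energy stands at 2.2 kcal/mol; S5-C9 is 1.99 Å long (bond order 0.88), O8-C4 is 2.52 Å long (0.02).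

At 98% of that stretch the path is not yet at its end: the energy there lies 16.1 kcal/mol above the minimum at the product end of the path. The step as a whole shows a reaction energy in electronic energy between the minima at the two ends of the path at B3LYP-D3(BJ)/def2-SVP in the gas phase that comes to -13.9 kcal/mol.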